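How does the step `C[C:5](=O)[NH:7][CH2:8]CO>>[H]/[N:7]=[CH:8]\CO.C[CH:5]=O` run, and how firmly can a barrier for it be stated?

Start with the bonds that have to change. C5-H8 forms, C8-H8 breaks, N7-C5 breaks, and C8-N7 rises to a double bond. By its class are meant the steps of two public data sets, computed anew, that share its pattern of bonds formed, broken and changed in order between the same elements.

Now look at what each reacting atom carries in the reactant. This is a secondary amide, and it is the only molecule on the left of the arrow. C5 is the carbonyl carbon of an acetyl group: it bears a methyl group, a doubly bonded oxygen and N7. N7 is the amide nitrogen: it bears C5, C8 and one hydrogen. C8 is a methylene carbon: it bears N7, H8, a second hydrogen and a hydroxymethyl group. H8 is one of the two hydrogens on C8. C5 and C8 share N7 as a neighbour and have no bond to each other.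

H8 passes from C8 to C5, and C5 parts from N7. At the saddle point the reacting atoms form a ring of four atoms: C5, N7, C8 and H8.

One molecule enters and two leave. One product is acetaldehyde, in which C5 now bears the former H8 where N7 stood. The other is an imine, whose new feature is the double bond between C8 and N7; N7 still bears its hydrogen, and C8 its remaining hydrogen and the hydroxymethyl group. Every species is drawn without formal charges, and the hydroxyl group stands outside the list of changing bonds.

Geometries from B3LYP-D3(BJ)/def2-SVP; on them electronic energies in the gas phase, barriers from the minimum at the reactant end of the path. Between M06-2X/def2-TZVP and ωB97M-V/def2-TZVP this step's barrier moves by -0.5 kcal/mol: from 89.9 kcal/mol to 89.4 kcal/mol. Over 86 steps of the class, computed alike, that change has a median of -1.1 kcal/mol; its middle eight tenths run from -2.0 kcal/mol to -0.3 kcal/mol: this step lies inside that span. For a next step of this class computed alike: add the class's median to the barrier at M06-2X/def2-TZVP and allow for 0.9 kcal/mol: in eight of ten or more of these steps the sum lay that near the barrier at ωB97M-V/def2-TZVP. For this step the sum is 88.8 kcal/mol and the barrier at ωB97M-V/def2-TZVP 89.4 kcal/mol: 0.6 kcal/mol apart, within the allowance; with nothing added the two barriers lie 0.5 kcal/mol apart; this step is itself among the 86 steps counted.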